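Notes to self, one step, labels checked twice. Start with the drawing. `C/[N:6]=[N+:5](/C)[O-:2]` is a chain of three atoms: N6, N5, O2. N6 carries a methyl group and is double-bonded to N5. N5 carries the second methyl group and O2, with a formal plus on N5 and a formal minus on O2. The other partner, `[CH2:4]=[CH:8]C(=O)OC`, has one carbon-carbon double bond, C8 to C4. C8 carries one hydrogen and the methyl ester group; C4 is the methylene end, with two hydrogens and nothing else.

Now the product, `COC(=O)[C@@H:8]1[CH2:4][N:6](C)[N:5](C)[O:2]1`. It has a ring of five atoms, and walking round it gives C8, O2, N5, N6, C4, then back to C8. The ester group stays on C8, each methyl group stays on its nitrogen, and the formal charges are gone. C8 is a stereocentre as drawn. Read off the two drawings, the methylene end C4 ends up on N6 and the ester-bearing C8 ends up on O2. So two bonds form, N6-C4 and O2-C8. N6-N5 drops to a single bond, and C4-C8 drops to a single bond. The transition state in this calculation is endo, and its reacting atoms form a ring of five atoms.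

What is open: where along the path does the transition state lie, how high is it, which of the two new bonds has come further there, and do the bonds change in a single stage?

Conventions for these notes: unless something else is named, an energy here is an electronic energy at B3LYP-D3(BJ)/def2-SVP in the gas phase, and a barrier is counted from the complex of the two partners. Also, the bond orders are of Wiberg's kind, in the IAO basis and the charges are IAO charges.

Follow the path from the reactant end, and watch the two new bonds partway up the climb: 25% into the stretch of the path in which the bonds change, the electronic energy at B3LYP-D3(BJ)/def2-SVP in the gas phase stands at 18.7 kcal/mol above the complex of the two partners; N6-C4 is 2.25 Å long (bond order 0.18), O2-C8 is 2.35 Å long (0.12).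

Next, the top of the path. Where does it lie? The transition state comes at 52% of the stretch of the path in which the bonds change. The climb to that point comes out as a barrier of 28.0 kcal/mol in electronic energy above the complex of the two partners at B3LYP-D3(BJ)/def2-SVP in the gas phase. Next to it stands a barrier of 31.5 kcal/mol in electronic energy above the complex of the two partners at ωB97M-V/def2-TZVP//B3LYP-D3(BJ)/def2-SVP in the gas phase. How far have the bond changes come at the top? Judged by how far the bond changes have come, the transition state is central. And which new bond has come further there? N6-C4 is further along than O2-C8 at the transition state.

On the product side of the top, look at the same two bonds again: 74% into the stretch of the path in which the bonds change, the electronic energy at B3LYP-D3(BJ)/def2-SVP in the gas phase stands at 20.4 kcal/mol above the complex of the two partners; N6-C4 is 1.61 Å long (bond order 0.86), O2-C8 is 1.92 Å long (0.61).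

Now the course of the whole change. Is there one stage here, or are there two? Along the path the bonds change in one stage. Each new bond has its own midpoint to note down: N6-C4 reaches half of its change at 48% of the stretch of the path in which the bonds change, and O2-C8 reaches half of its change at 63% of that stretch.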